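`C[C:1](=O)[C@:8]1(C)[CH:5]=[CH:2][C:4](C(F)(F)F)=[CH:7]1`

An acetyl group and a methyl group share the ring carbon C8, and a trifluoromethyl group stands on the ring carbon C4: `C[C:1](=O)[C@:8]1(C)[CH:5]=[CH:2][C:4](C(F)(F)F)=[CH:7]1>>C[C:1](=O)[C@H:5]1[C:8](C)=[CH:7][C:4](C(F)(F)F)=[CH:2]1`. The step drawn here, read from left to right, is a [1,5]-sigmatropic shift of an acyl group around a cyclopentadiene ring.

What does the reactant hold around its ring? The ring has five carbon atoms. C8 is its one saturated member and a stereocentre, with single bonds to C1, to the methyl carbon and to its two ring neighbours, C5 and C7. C1 is the carbonyl carbon of the acetyl group. C5 and C2 each bear a hydrogen and share a ring double bond; C4 and C7 share the other, and C7 bears a hydrogen. C2-C4 is the single bond between these two double bonds.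

Which bonds to the acetyl group change? C1-C8 breaks and C1-C5 forms, and the acetyl group passes from C8 to its ring neighbour C5. The carbon that carries the bond on both sides is C1. The methyl group, the trifluoromethyl group and every hydrogen stay on the carbons that bear them.

What becomes of the ring bonds? C5-C2 drops to a single bond and C4-C7 drops to a single bond. C8-C7 rises to a double bond and C2-C4 rises to a double bond.

What is new in the product, `C[C:1](=O)[C@@H:5]1[CH:2]=[C:4](C(F)(F)F)[CH:7]=[C:8]1C`? The saturated ring carbon is now C5, a stereocentre bearing the acetyl group and a hydrogen, and C8, with its methyl group, is a member of a ring double bond.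

Gas phase, electronic energies, barriers from the reactant at its lowest located minimum; the geometries come from B3LYP-D3(BJ)/def2-SVP. From M06-2X/def2-TZVP to ωB97M-V/def2-TZVP this step's barrier goes from 19.0 kcal/mol to 21.0 kcal/mol: by +2.0 kcal/mol. Of its class 60 steps are computed alike: for them that move has a median of +1.5 kcal/mol, and eight of ten lie between +1.1 kcal/mol and +1.9 kcal/mol: this step lies over the upper end of that span. What to allow for on a next step of this class computed alike: 0.4 kcal/mol around the barrier at M06-2X/def2-TZVP with the class's median added, as in eight of ten or more of these steps. For this step the sum did not come within the allowance: 20.5 kcal/mol, 0.5 kcal/mol from its barrier at ωB97M-V/def2-TZVP.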